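One ketene, `CC(=[C:4]=[O:5])C(C)C`, has its central carbon C4 joined by a double bond to O5 on one side and, on the other, to a carbon that bears a methyl group and an isopropyl group. The other ketene, `C[C:1](F)=[C:8]=O`, has a terminal carbon C1 that bears a methyl group and a fluorine atom. C1 is joined by a double bond to the central carbon C8, which carries the carbonyl oxygen. Neither molecule holds a ring or a formal charge. With the reacting atoms labelled, the reaction as drawn is `CC(C(C)C)=[C:4]=[O:5].C[C:1](F)=[C:8]=O>>C/C(C(C)C)=[C:4]1/[O:5][C:8](=O)[C@:1]1(C)F`. As drawn, from left to right, this step is a [2+2] cycloaddition of two ketenes to a 4-alkylidene beta-lactone (the diketene type).

Two bonds form, C1-C4 and C8-O5. C4-O5 drops to a single bond, and C1-C8 drops to a single bond as well. The drawn product holds a four-membered ring. Its members are C1, C4, O5 and C8. C4 keeps its double bond to the carbon with the methyl and isopropyl groups, and that carbon now stands outside the ring. C8 keeps its carbonyl oxygen, and C1 now carries the methyl group, the fluorine atom, C4 and C8.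

From these structures the forecaster reasoned that the terminal carbon of a ketene would be electron rich and its central carbon electron poor. It expected C1 to attack C4 as the opening event, which would push electron density onto O5. O5 should then swing in to close onto C8. The forecaster concluded that C1-C4 would develop before C8-O5. It reasoned that C8-O5 would form mostly past the transition state. The forecaster pictured a path in two stages through one transition state. In the forecaster's view the transition state would be roughly midway for C1-C4 and early for C8-O5, and it judged the whole to be central. The forecaster argued that fluorine would make C1 a somewhat poorer nucleophile. It thought that the two alkyl groups would leave C4 a reasonable electrophile. The forecaster inferred a value for the barrier from these substituents.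

The path can now be followed from the reactant end. The level is B3LYP-D3(BJ)/def2-SVP in the gas phase and the energies are given in electronic energy, unless something else is named; a barrier is counted from the complex of the two partners. By bond order is meant the Wiberg bond order in the IAO basis.

Where does the saddle point lie? In the calculation, the transition state lies at 27% of the stretch of the path in which the bonds change. The atoms to watch there are the two pairs that end up bonded in the ring, C1 with C4 and C8 with O5. At 27% of the stretch of the path in which the bonds change the electronic energy at B3LYP-D3(BJ)/def2-SVP in the gas phase is 19.3 kcal/mol above the complex of the two partners, with C1-C4 at 2.04 Å (bond order 0.35), C8-O5 at 2.24 Å (0.16). The climb comes out as a 19.3 kcal/mol barrier in electronic energy above the complex of the two partners at B3LYP-D3(BJ)/def2-SVP in the gas phase. Beside it stands a 20.0 kcal/mol barrier in electronic energy above the complex of the two partners at ωB97M-V/def2-TZVP//B3LYP-D3(BJ)/def2-SVP in the gas phase. As for the height of that climb, the blind forecast of 24.0 kcal/mol for the barrier in electronic energy above the complex of the two partners at B3LYP-D3(BJ)/def2-SVP in the gas phase lies 4.7 kcal/mol over the calculated value.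

How far along is the saddle point, judged by its bonds? The blind forecast that the transition state would be central does not hold: judged by how far the bond changes have come, the transition state is early. Which of the two ring bonds has moved further at that point? At the transition state, C8-O5 is less advanced than C1-C4. The same comparison can be made over the whole stretch, by asking where each bond reaches its midpoint. C1-C4 is half changed at 34% of the stretch of the path in which the bonds change, and C8-O5 is half changed at 54% of that stretch. Turning to the sequence of the two bonds, the blind forecast that C1-C4 would change before C8-O5 along the path holds: along the path C8-O5 lags behind C1-C4. The forecast that the path would run in two stages does not hold: the path runs in one stage.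

The next place to look is the close of the stretch, again with both ring bonds in view. At 99% of the stretch of the path in which the bonds change the electronic energy at B3LYP-D3(BJ)/def2-SVP in the gas phase is 24.7 kcal/mol below the complex of the two partners, with C1-C4 at 1.53 Å (bond order 0.94), C8-O5 at 1.41 Å (0.94). At 99% of that stretch the path is not yet at its end: the energy there lies 13.6 kcal/mol above the minimum at the product end of the path. The step has a reaction energy in electronic energy between the minima at the two ends of the path at B3LYP-D3(BJ)/def2-SVP in the gas phase that comes to -38.3 kcal/mol.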